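In `N=[C:6](N)[NH2:2].[H]/[N:7]=[CH:3]/C(N)=O>>[H]/N=[C:6](/N)[NH:7][CH:3](C(N)=O)[NH2:2]`, C3-N2 forms, N7-C6 forms and C6-N2 breaks. C3-N7 drops to a single bond.

What do the structures show on each side? On the left, N2 sits on C6, which also carries two other nitrogens, one of them doubly bonded. C3 carries the amide group and one hydrogen, and N7 is doubly bonded to it. On the right, C3 carries N2, N7 and the amide group, while C6 carries N7 and its two other nitrogens. The amide group stays on C3 throughout.

Which structure stands between the two sides? The saddle point and the minima on both sides were optimised at B3LYP-D3(BJ)/def2-SVP. At that saddle point the reacting atoms form a ring of four atoms: C3, N2, C6 and N7. Every other level in this text is a single point on those geometries.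

Two things remain open. How high does the saddle point stand above the separated molecules, and how far does that number differ from one level to the next?

Take the height at the geometry's own level. Unless something else is named, an energy here is an electronic energy at B3LYP-D3(BJ)/def2-SVP in the gas phase, and a barrier is counted from the separated molecules. On that footing the calculation has a barrier of 40.2 kcal/mol in electronic energy above the separated molecules at B3LYP-D3(BJ)/def2-SVP in the gas phase.

What do the other levels give on those geometries? The level with the dispersion term left out comes with a barrier of 47.1 kcal/mol in electronic energy above the separated molecules at B3LYP/def2-SVP//B3LYP-D3(BJ)/def2-SVP in the gas phase. Another functional on a different basis set comes next, with a barrier of 44.6 kcal/mol in electronic energy above the separated molecules at M06-2X/def2-TZVP//B3LYP-D3(BJ)/def2-SVP in the gas phase. One more functional on that basis set brings a barrier of 44.0 kcal/mol in electronic energy above the separated molecules at ωB97M-V/def2-TZVP//B3LYP-D3(BJ)/def2-SVP in the gas phase.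

How far does each of these lie from the geometry's own level? The dispersion term comes up for answer at the start. At B3LYP-D3(BJ)/def2-SVP, in electronic energy, the D3(BJ) dispersion term lowers the barrier, counted from the separated molecules, by 6.9 kcal/mol. Turning to the two levels on the different basis set, set against B3LYP-D3(BJ)/def2-SVP, M06-2X/def2-TZVP//B3LYP-D3(BJ)/def2-SVP raises the barrier, counted from the separated molecules, by 4.3 kcal/mol, both in electronic energy in the gas phase. And for the remaining level, set against B3LYP-D3(BJ)/def2-SVP, ωB97M-V/def2-TZVP//B3LYP-D3(BJ)/def2-SVP raises the barrier, counted from the separated molecules, by 3.8 kcal/mol, both in electronic energy in the gas phase.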